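`C[C:8](O)([C-:4]=[NH2+:1])[CH2:6]C#N`

C6-C4 has to be made and C6-C8 broken in this step: `C[C:8](O)([C-:4]=[NH2+:1])[CH2:6]C#N>>C/[C:8](O)=[C:4](\[NH2:1])[CH2:6]C#N`. This step is classed by the bonds that change in it: a carbon-carbon bond forms, a carbon-carbon bond breaks, a carbon-carbon single bond becomes a double bond and a carbon-nitrogen double bond becomes a single bond; the other members are steps that start from one molecule, taken from a public data set and computed anew, that share this pattern. Membership goes by the changing bonds and by which of them share an atom, not by what else the molecule bears; the largest member has 10 non-hydrogen atoms.

The reactant is one open-chain molecule with two formal charges on neighbouring atoms. C8 carries four groups: a methyl group, a hydroxyl group, the methylene carbon C6 and C4. C6 bears two hydrogens and a cyano group. C4 has no hydrogen; its two neighbours are C8 and N1, and it has the formal negative charge. N1 is double-bonded to C4, bears two hydrogens and has the formal positive charge. The step is a shift of C6, with its cyano group, from C8 to the neighbouring C4. At the saddle point C4, C6 and C8 form a ring of three atoms, with N1 outside it. C4-N1 drops to a single bond and C8-C4 rises to a double bond. The product has no formal charges: C8 now bears the methyl and hydroxyl groups on its double bond to C4, and C4 bears the amino group and C6 with its cyano group, with methyl and amino drawn on the same side of that double bond.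

Geometries from B3LYP-D3(BJ)/def2-SVP; on them electronic energies in the gas phase, barriers from the minimum at the reactant end of the path. +4.0 kcal/mol: by so much this step's barrier moves from B3LYP-D3(BJ)/def2-SVP, 33.0 kcal/mol, to ωB97M-V/def2-TZVP, 37.0 kcal/mol. That move has a median of +3.5 kcal/mol in its class (137 steps computed alike) and runs from +1.8 kcal/mol to +5.4 kcal/mol in eight of ten: this step lies inside that span. What to allow for on a next step of this class computed alike: 1.9 kcal/mol around the barrier at B3LYP-D3(BJ)/def2-SVP with the class's median added, as in eight of ten or more of these steps. This step's own barriers, 33.0 kcal/mol at B3LYP-D3(BJ)/def2-SVP and 37.0 kcal/mol at ωB97M-V/def2-TZVP, differ by 4.0 kcal/mol; the sum with the median, 36.5 kcal/mol, is 0.5 kcal/mol off, within the allowance. This step is itself among the 137 steps counted.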